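`C/[N+:4]([O-:7])=[CH:5]/c1ccc(F)cc1.C/[CH:3]=[CH:1]/C=O`

Two bonds have to be made: C5-C3 forms and O7-C1 forms. No bond breaks outright. In the drawn structures C5-N4 drops to a single bond, and C3-C1 drops to a single bond as well.

Which molecules bring these atoms? C5, N4 and O7 stand in a row in `C/[N+:4]([O-:7])=[CH:5]/c1ccc(F)cc1`, where N4 carries the formal positive charge and O7 the negative one. C3 and C1 are the two alkene carbons of `C/[CH:3]=[CH:1]/C=O`, with the aldehyde group on C1 and a methyl group on C3. The product is `C[N:4]1[O:7][C@H:1](C=O)[C@@H:3](C)[C@@H:5]1c1ccc(F)cc1`, and its new ring counts five members as drawn.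

What does the saddle point look like? There the reacting atoms form a ring of five atoms, in the exo arrangement, with the enal s-cis. This structure and the minima on both sides were optimised at B3LYP-D3(BJ)/def2-SVP in the gas phase; every other level is a single point on those structures.

How is an energy counted in what comes next? Throughout, energies are given in electronic energy at B3LYP-D3(BJ)/def2-SVP in the gas phase, unless something else is named, and a barrier is counted from the separated molecules.

What does a change of level do to the barrier of this one step? To begin, going from B3LYP-D3(BJ)/def2-SVP to PBE0-D3(BJ)/def2-SVP//B3LYP-D3(BJ)/def2-SVP, in electronic energy in the gas phase, lowers the barrier, counted from the separated molecules, by 1.6 kcal/mol.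

And the level with the Minnesota name? Here going from B3LYP-D3(BJ)/def2-SVP to M06-2X/def2-TZVP//B3LYP-D3(BJ)/def2-SVP, in electronic energy in the gas phase, raises the barrier, counted from the separated molecules, by 7.6 kcal/mol.

Two range-separated levels remain. For the one, going from B3LYP-D3(BJ)/def2-SVP to ωB97X-D/def2-TZVP//B3LYP-D3(BJ)/def2-SVP, in electronic energy in the gas phase, raises the barrier, counted from the separated molecules, by 7.5 kcal/mol. For the other, going from B3LYP-D3(BJ)/def2-SVP to ωB97M-V/def2-TZVP//B3LYP-D3(BJ)/def2-SVP, in electronic energy in the gas phase, raises the barrier, counted from the separated molecules, by 5.5 kcal/mol.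

How high is the barrier itself at each level? At the geometry's own level the calculation finds a barrier of 12.0 kcal/mol in electronic energy above the separated molecules at B3LYP-D3(BJ)/def2-SVP in the gas phase. Next stands a barrier of 10.4 kcal/mol in electronic energy above the separated molecules at PBE0-D3(BJ)/def2-SVP//B3LYP-D3(BJ)/def2-SVP in the gas phase. The third entry is a barrier of 19.5 kcal/mol in electronic energy above the separated molecules at M06-2X/def2-TZVP//B3LYP-D3(BJ)/def2-SVP in the gas phase. Then comes a barrier of 19.5 kcal/mol in electronic energy above the separated molecules at ωB97X-D/def2-TZVP//B3LYP-D3(BJ)/def2-SVP in the gas phase. The series closes with a barrier of 17.4 kcal/mol in electronic energy above the separated molecules at ωB97M-V/def2-TZVP//B3LYP-D3(BJ)/def2-SVP in the gas phase.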